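The bonds that have to be made and broken are read off the labelled reaction `C/[N:1]=[CH:3]/[N:7]=[C:6](C)C>>C[N:1]1[C:6](C)(C)[N:7]=[CH:3]1`. The steps of its class are taken from two public data sets and computed anew: those in which the same pattern of bonds between the same elements forms, breaks and changes in order. The reactant `C/[N:1]=[CH:3]/[N:7]=[C:6](C)C` is a neutral open chain of four reacting atoms, N1, C3, N7 and C6, and it holds no ring and no formal charge. In this chain C3-N1 and C6-N7 are drawn as double bonds, and C3-N7 between them is drawn as a single bond. N1 carries a methyl group, and the double bond to C3 is drawn with that methyl group and N7 on opposite sides. C3 bears one hydrogen atom. N7 bears no substituent and is bonded to C3 and C6 alone. C6 bears two methyl groups, which brings the methyl groups of the molecule to three. The two ends of the chain, N1 and C6, stand three bonds apart as drawn. One bond forms: C6-N1 joins these two ends. No bond breaks outright. The other three bonds change their order: C6-N7 drops to a single bond, C3-N1 drops to a single bond, and C3-N7 rises to a double bond. At the saddle point, N1, C3, N7 and C6 form a ring of four atoms. The product `C[N:1]1[CH:3]=[N:7][C:6]1(C)C` is an isomer of the reactant with a new four-membered ring, closed by C6-N1. In this ring N1 bears its methyl group and two ring single bonds, C6 is a saturated carbon with two methyl groups, C3 bears its hydrogen atom, and N7 is a doubly bonded ring nitrogen. Gas phase, electronic energies, barriers from the minimum at the reactant end of the path; the geometries come from B3LYP-D3(BJ)/def2-SVP. The barrier of this step: 35.4 kcal/mol at B3LYP/def2-SVP; 34.7 kcal/mol at B3LYP-D3(BJ)/def2-SVP; the move, -0.7 kcal/mol. That move has a median of -0.2 kcal/mol in its class (33 steps computed alike) and runs from -0.5 kcal/mol to +0.1 kcal/mol in eight of ten: this step lies under the lower end of that span. Between B3LYP/def2-SVP and B3LYP-D3(BJ)/def2-SVP the class's median move is small, -0.2 kcal/mol: on a next step of this class computed alike it is the allowance that counts: 0.3 kcal/mol around the barrier at B3LYP/def2-SVP with the median added, as in eight of ten or more of these steps. For this step the sum is 35.2 kcal/mol and the barrier at B3LYP-D3(BJ)/def2-SVP 34.7 kcal/mol: 0.5 kcal/mol apart, outside the allowance; taken as it is, the barrier at B3LYP/def2-SVP misses that at B3LYP-D3(BJ)/def2-SVP by 0.7 kcal/mol; this step is itself among the 33 steps counted.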